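`CC(C)(N)[CH:2]([OH:1])[CH:3]=[O:6]`

Notes to self. The ring in which the bonds change at the saddle point has six atoms: C2, O1, H1, O6, C3 and H2. Read it off the labelled reaction, `CC(C)(N)[CH:2]([OH:1])[CH:3]=[O:6]>>CC(C)(N)[C:2](=[O:1])[CH2:3][OH:6]`.

The starting molecule `CC(C)(N)[CH:2]([OH:1])[CH:3]=[O:6]` carries a hydroxyl group on C2 and an aldehyde group at C3, directly next door. The product `CC(C)(N)[C:2](=[O:1])[CH2:3][OH:6]` has the two functions swapped: ketone at C2, hydroxyl group on C3. Two hydrogens have to travel. H2 leaves carbon for carbon: C2-H2 breaks, C3-H2 forms. H1 leaves oxygen for oxygen: O1-H1 breaks, O6-H1 forms. Alongside, C2-O1 rises to a double bond and C3-O6 drops to a single bond. All six changes belong to this one step.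

The saddle point and the minima on both sides of it were optimised at B3LYP-D3(BJ)/def2-SVP. The other two levels are single points on those geometries.

Questions to keep open. How high is the barrier for moving two hydrogens around this ring? What does leaving the geometry's own level do to that number? And what about the reaction energy?

Convention for everything below: barriers are counted from the minimum at the reactant end of the path; unless something else is named they are given in electronic energy, in the gas phase, at B3LYP-D3(BJ)/def2-SVP.

Shifts come ahead of the absolute values. Keeping the basis set, going from B3LYP-D3(BJ)/def2-SVP to B3LYP/def2-SVP//B3LYP-D3(BJ)/def2-SVP, in electronic energy in the gas phase, moves the barrier, counted from the minimum at the reactant end of the path, by 0.6 kcal/mol, which counts as about the same. For the other single point, going from B3LYP-D3(BJ)/def2-SVP to M06-2X/def2-TZVP//B3LYP-D3(BJ)/def2-SVP, in electronic energy in the gas phase, raises the barrier, counted from the minimum at the reactant end of the path, by 3.1 kcal/mol.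

Now the barriers themselves, same order of levels: the barrier in electronic energy above the minimum at the reactant end of the path in the gas phase, always with the saddle point and the minima on both sides as optimised at B3LYP-D3(BJ)/def2-SVP, comes to 39.2 kcal/mol at B3LYP-D3(BJ)/def2-SVP, 38.6 kcal/mol at B3LYP/def2-SVP and 42.4 kcal/mol at M06-2X/def2-TZVP.

Reaction energies, ketone side against aldehyde side. The geometry's own level yields a reaction energy of -2.4 kcal/mol in electronic energy between the minima at the two ends of the path at B3LYP-D3(BJ)/def2-SVP in the gas phase. The next single point comes out with a reaction energy of -3.0 kcal/mol in electronic energy between the minima at the two ends of the path at B3LYP/def2-SVP//B3LYP-D3(BJ)/def2-SVP in the gas phase. The remaining one has a reaction energy of -2.3 kcal/mol in electronic energy between the minima at the two ends of the path at M06-2X/def2-TZVP//B3LYP-D3(BJ)/def2-SVP in the gas phase.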